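`C1CC[C:5]2(C1)[O:6][O:2][O:8][CH2:3]2`

Two bonds have to break, C3-C5 and O2-O6, in `C1CC[C:5]2(C1)[O:6][O:2][O:8][CH2:3]2>>[O+:8]([O-:2])=[CH2:3].C1CC[C:5](=[O:6])C1`. As drawn, from left to right, this step is a cycloreversion of a primary ozonide to a carbonyl oxide and a carbonyl compound.

What is the reactant? It is a five-membered ring of C5, O6, O2, O8 and C3, with its three oxygens in an unbroken row. C3 is a methylene carbon bearing two hydrogens. C5 bears no hydrogen: it also belongs to a second five-membered ring, closed by four methylene carbons, and the two rings share this one atom.

What is new on the product side? O6-C5 rises to a double bond, and C5 becomes the ketone carbon of `O=C1CCCC1`. C3-O8 rises to a double bond, O8 bears a positive charge and O2 a negative one, and this gives `C=[O+][O-]`.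

Both barriers are electronic energies in the gas phase, counted from the reactant at its lowest located minimum, on geometries from B3LYP-D3(BJ)/def2-SVP. The barrier of this step: 19.3 kcal/mol at B3LYP-D3(BJ)/def2-SVP; 19.5 kcal/mol at B3LYP-D3(BJ)/def2-TZVP; the move, +0.2 kcal/mol. That move has a median of +0.5 kcal/mol in its class (31 steps computed alike) and runs from -0.2 kcal/mol to +1.3 kcal/mol in eight of ten: this step lies inside that span. At +0.5 kcal/mol the class's median move adds little, so the allowance matters most; take the barrier at B3LYP-D3(BJ)/def2-SVP of a next step computed alike and add the median of its class; the barrier at B3LYP-D3(BJ)/def2-TZVP should lie within 0.8 kcal/mol of that: the sum lay that near in eight of ten or more of the steps counted. This step's own barriers, 19.3 kcal/mol at B3LYP-D3(BJ)/def2-SVP and 19.5 kcal/mol at B3LYP-D3(BJ)/def2-TZVP, differ by 0.2 kcal/mol; the sum comes to 19.8 kcal/mol with the median, 0.3 kcal/mol away: within the allowance; for this one step adding the median widens the miss. This step belongs to the 31 steps counted.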